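Start at the reactant end, with `Cl[C:4][CH2:5]C1OCCO1`, where no bond has started to change. I read a drawing like this the way I read any substrate, by counting bonds atom by atom. C4 carries the chlorine and a single bond to C5, and that is all it carries: two bonds, and no hydrogen of its own. C5 carries H5, a second hydrogen and the ring, joined through the ring carbon that stands between the two oxygens. That ring has five atoms, two of them oxygen, and it is drawn the same on both sides of the arrow. The whole change as drawn is `Cl[C:4][CH2:5]C1OCCO1>>Cl/[CH:4]=[CH:5]/C1OCCO1`. The step drawn here, read from left to right, is a 1,2-shift of hydrogen in a singlet carbene.

Comparing the two sides, one atom changes its place. H5 leaves C5 and ends on C4. So H5-C4 forms, H5-C5 breaks, and C5-C4 rises to a double bond. On the right-hand side C4 holds the chlorine, the former H5 and the double bond to C5, while C5 holds the ring and its second hydrogen. The chlorine and the ring stay on the carbons that carried them at the start.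

What I want from the calculation is plain: where the top of the path lies, what the barrier is, and how the two ends of the path compare in energy. Two conventions come with the figures. What follows is electronic energy at B3LYP-D3(BJ)/def2-SVP in the gas phase, with each barrier counted from the minimum at the reactant end of the path, wherever nothing else is named. The bond orders are of Wiberg's kind, in the IAO basis and the charges are IAO charges.

Take H5 and its two distances, one to C5 and one to C4. 23% of the way along the stretch of the path in which the bonds change, the electronic energy at B3LYP-D3(BJ)/def2-SVP in the gas phase lies 6.5 kcal/mol above the minimum at the reactant end of the path; H5-C4 measures 1.61 Å (bond order 0.18), H5-C5 measures 1.16 Å (0.73).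

Where does the transition state lie? The transition state lies at 52% of the stretch of the path in which the bonds change. And is that an early or a late one? Early or late is judged here by the bond orders: on average the two forming and breaking bonds have come 47% of their way at the transition state (early under 40%, late over 60%), which makes it central; the place on the way, in per cent of the stretch, is a second measure. Along the path the bonds change in one stage.

How high is the barrier? The calculation gives a 12.0 kcal/mol barrier at B3LYP-D3(BJ)/def2-SVP in the gas phase, in electronic energy, above the minimum at the reactant end of the path. Beside that figure stands an 11.0 kcal/mol barrier at ωB97M-V/def2-TZVP//B3LYP-D3(BJ)/def2-SVP in the gas phase, in electronic energy, above the minimum at the reactant end of the path.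

Now take the same three atoms on the way down from the top: H5, C5 and C4. 96% of the way along the stretch of the path in which the bonds change, the electronic energy at B3LYP-D3(BJ)/def2-SVP in the gas phase lies 14.4 kcal/mol below the minimum at the reactant end of the path; H5-C4 measures 1.14 Å (bond order 0.87), H5-C5 measures 1.73 Å (0.06). The path goes on beyond the point at 96% of that stretch: the energy there is still 45.6 kcal/mol above the minimum at the product end of the path. The step has a reaction energy of -60.0 kcal/mol at B3LYP-D3(BJ)/def2-SVP in the gas phase, in electronic energy, between the minima at the two ends of the path.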